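`[H]/N=[C:5]([C:9](C)=[NH:4])/[C:6](C)=[CH:3]\C`

Six atoms make up the ring in which the bonds change at the saddle point: H4, N4, C9, C5, C6 and C3. In the reactant `[H]/N=[C:5]([C:9](C)=[NH:4])/[C:6](C)=[CH:3]\C` they lie along a chain. H4 sits on the imine nitrogen N4, N4 is doubly bonded to C9, C9 is joined to C5, C5 to C6, and C6 is doubly bonded to C3.

What has to happen for the chain to fall into two molecules? C3-H4 forms, while N4-H4 breaks and C5-C9 breaks. C9-N4 turns into the triple bond of `CC#N`. C5-C6 rises to a double bond and C6-C3 drops to a single bond, which leaves `C[CH2:3][C:6](C)=[C:5]=N` with C5 doubly bonded on both sides. The whole step is `[H]/N=[C:5]([C:9](C)=[NH:4])/[C:6](C)=[CH:3]\C>>C[C:9]#[N:4].C[CH2:3][C:6](C)=[C:5]=N`.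

At which level were the structures found? The saddle point and the minima on both sides of it were optimised at B3LYP-D3(BJ)/def2-SVP in the gas phase; each other level named below is a single point on those structures.

How is the height of the step counted? Throughout, barriers are counted from the minimum at the reactant end of the path; unless something else is named they are given in electronic energy, in the gas phase, at B3LYP-D3(BJ)/def2-SVP.

How high is the barrier at the level of the geometries? For the transfer of H4 and the cleavage of the chain the calculation finds a barrier of 48.6 kcal/mol in electronic energy above the minimum at the reactant end of the path at B3LYP-D3(BJ)/def2-SVP in the gas phase.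

What remains when the dispersion term is left out? The single points yield a barrier of 48.5 kcal/mol in electronic energy above the minimum at the reactant end of the path at B3LYP/def2-SVP//B3LYP-D3(BJ)/def2-SVP in the gas phase.

What does the third level give on these structures? Here the result is a barrier of 54.6 kcal/mol in electronic energy above the minimum at the reactant end of the path at ωB97M-V/def2-TZVP//B3LYP-D3(BJ)/def2-SVP in the gas phase.

Where do the two fragments end up against the reactant? The optimised minima are separated by a reaction energy of 13.1 kcal/mol in electronic energy between the minima at the two ends of the path at B3LYP-D3(BJ)/def2-SVP in the gas phase. With the dispersion term removed the same quantity is a reaction energy of 11.0 kcal/mol in electronic energy between the minima at the two ends of the path at B3LYP/def2-SVP//B3LYP-D3(BJ)/def2-SVP in the gas phase. The third level has a reaction energy of 10.9 kcal/mol in electronic energy between the minima at the two ends of the path at ωB97M-V/def2-TZVP//B3LYP-D3(BJ)/def2-SVP in the gas phase.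

What is the share of the dispersion term in the barrier? As computed, at B3LYP-D3(BJ)/def2-SVP, in electronic energy, the D3(BJ) dispersion term moves the barrier, counted from the minimum at the reactant end of the path, by 0.2 kcal/mol, which counts as about the same.

And what is the shift for the third level? Set against B3LYP-D3(BJ)/def2-SVP, ωB97M-V/def2-TZVP//B3LYP-D3(BJ)/def2-SVP raises the barrier, counted from the minimum at the reactant end of the path, by 6.0 kcal/mol, both in electronic energy in the gas phase.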